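In the reaction `C[C:6](=[O:5])/[CH:8]=[CH:9]\[O:3][SiH2:7]c1ccco1>>C/[C:6]([O:5][SiH2:7]c1ccco1)=[CH:8]/[CH:9]=[O:3]`, a methyl group sits on the carbonyl carbon C6, and the silicon Si7, bound to O3, carries two hydrogens and a furyl ring. The step drawn here, read from left to right, is a 1,5-shift of a silyl group between the two oxygens of a silyl enol ether of a 1,3-dicarbonyl compound. The reactant is a methyl ketone: C6 bears the methyl group, the doubly bound O5 and the alkene carbon C8. C8 and C9 are joined by a double bond, and each of them bears one hydrogen. C9 also carries O3, the oxygen that links the chain to silicon, and this end of the molecule is the silyl enol ether. As drawn, C6 and O3 stand cis across the C8-C9 double bond. Si7 has four neighbours: O3, the two hydrogens and the ring carbon of the furan next to the ring oxygen. The furan is a five-membered ring with one oxygen, and none of its bonds changes in this step. The atoms O5, C6, C8, C9 and O3 form an open chain with three carbons between the two oxygens. The O3-Si7 bond breaks and the O5-Si7 bond forms, so the silyl group, with its two hydrogens and furyl ring intact, passes from one oxygen to the other. Along the chain, O5-C6 drops to a single bond, C6-C8 rises to a double bond, C8-C9 drops to a single bond, and C9-O3 rises to a double bond. The product has a new aldehyde group at C9 and a new silyl enol ether at C6, with O5 and C9 cis across the C6-C8 double bond. Electronic energies in the gas phase, barriers from the reactant at its lowest located minimum; both levels on geometries from B3LYP-D3(BJ)/def2-SVP. This step's barrier reads 5.2 kcal/mol at M06-2X/def2-TZVP and 4.1 kcal/mol at ωB97M-V/def2-TZVP, a move by -1.1 kcal/mol. Its class, 49 steps computed alike, has a median of -1.4 kcal/mol for that change, with eight of ten from -1.9 kcal/mol to -0.8 kcal/mol: this step lies inside that span. A next step of this class computed alike: its barrier at M06-2X/def2-TZVP plus the class's median, give or take 0.6 kcal/mol, is what to expect at ωB97M-V/def2-TZVP: it held in eight of ten or more of these steps. On this step itself 5.2 kcal/mol with the median added gives 3.8 kcal/mol, 0.3 kcal/mol from the 4.1 kcal/mol at ωB97M-V/def2-TZVP: within that allowance.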